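What has to be made and what has to be broken, bond by bond, when these two molecules react: `c1coc(/[CH:2]=[CH:6]/[CH:4]=[CH2:9])c1.N#C/[CH:8]=[CH:3]\C#N>>N#C[C@H:8]1[CH2:9][CH:4]=[CH:6][C@@H:2](c2ccco2)[C@H:3]1C#N`?

Two bonds have to be made, C9-C8 and C2-C3. As drawn, from left to right, this step is a Diels-Alder reaction.

Start on the left. The first molecule is a chain of four carbons running C2, C6, C4, C9, with double bonds at C6-C2 and C9-C4 and a single bond at C4-C6 between them. The double bond at C2 is drawn with the furan ring and C4 trans to each other. The furan ring has five atoms, one of them oxygen, and it joins C2 through a carbon next to that oxygen. The second molecule is an alkene, C8 and C3, drawn with its two cyano groups cis.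

The right side holds one molecule, a cyclohexene whose ring runs C8, C9, C4, C6, C2, C3. The drawing separates no pair of atoms outright. C9-C4 drops to a single bond, C6-C2 drops to a single bond, and C8-C3 drops to a single bond. C4-C6 rises to a double bond, the one double bond of the new ring.

Now look at what sits on the reacting carbons. C9 is a methylene end with two hydrogens, and C2 carries the furan ring and one hydrogen. C8 and C3 each carry one cyano group and one hydrogen. In the product, C2, C3 and C8 are drawn as stereocentres.

Electronic energies in the gas phase are used throughout; one set of geometries, optimised at B3LYP-D3(BJ)/def2-SVP, serves both levels; each reaction energy is taken between the separate, relaxed molecules of the two sides. At B3LYP-D3(BJ)/def2-SVP this step's reaction energy is -37.1 kcal/mol; at B3LYP-D3(BJ)/def2-TZVP it is -30.6 kcal/mol, a shift of +6.5 kcal/mol. Among the 4,069 steps counted for this class, the median shift is +7.6 kcal/mol and eight of ten fall between +5.0 kcal/mol and +8.9 kcal/mol; this step is among those counted and lies inside that span. With a further step of this class in hand, its reaction energy at B3LYP-D3(BJ)/def2-SVP plus 7.6 kcal/mol stands for the one at B3LYP-D3(BJ)/def2-TZVP, with a margin of 2.6 kcal/mol, that span's farthest reach from its median; the margin tells how well the one level can stand in for the other in this class, not how accurate either is. This step by the rule: -37.1 kcal/mol plus 7.6 kcal/mol comes to -29.5 kcal/mol, against -30.6 kcal/mol at B3LYP-D3(BJ)/def2-TZVP, a gap of 1.1 kcal/mol, inside the margin. This step's reaction energy is better taken from ωB97M-V/def2-TZVP, which on the same geometries gives -44.0 kcal/mol.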